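In `CC/[N:9]=[C:7](\C)[N:6](C1CC1)[C:2](C)=O>>CC[N:9](/[C:7](C)=[N:6]/C1CC1)[C:2](C)=O`, the bond to be made is C2-N9 and the bond to be broken is C2-N6. As drawn, from left to right, this step is a 1,3-shift of an acyl group between the two nitrogens of an amidine.

The reactant is an amidine built around C7, which bears a methyl group and stands between the two nitrogens N6 and N9. N6 is joined to C7 by a single bond and carries a cyclopropyl ring, a ring of three carbons, and the acetyl group, whose carbonyl carbon is C2. C2 bears a methyl group and a doubly bonded oxygen. N9 is joined to C7 by a double bond and carries an ethyl group. The acetyl group leaves N6 for N9. In the product, N9 bears the ethyl and acetyl groups, and C7-N9 drops to a single bond. N6 now bears the cyclopropyl ring alone, and N6-C7 rises to a double bond.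

Gas phase, electronic energies, barriers from the reactant at its lowest located minimum; the geometries come from B3LYP-D3(BJ)/def2-SVP. From B3LYP/def2-SVP to B3LYP-D3(BJ)/def2-SVP this step's barrier goes from 29.6 kcal/mol to 29.9 kcal/mol: by +0.3 kcal/mol. For that change the class's median is -0.2 kcal/mol over 76 steps computed alike; eight of ten lie between -1.0 kcal/mol and +0.7 kcal/mol; this step lies inside that span. A small median move, -0.2 kcal/mol: the allowance is what to mind; for a next step computed alike expect the barrier at B3LYP-D3(BJ)/def2-SVP within 0.9 kcal/mol of its barrier at B3LYP/def2-SVP plus the class's median: eight of ten or more of the counted steps lay inside. This step itself: 29.6 kcal/mol at B3LYP/def2-SVP against 29.9 kcal/mol at B3LYP-D3(BJ)/def2-SVP, 0.3 kcal/mol apart; with the median added 29.4 kcal/mol, 0.5 kcal/mol apart: within the allowance; for this one step adding the median widens the miss. This step is one of the 76 steps counted.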